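A forecaster working blind had the structures of the two molecules and knew which bonds change, but it saw no number of the calculation: no energy, no length, no bond order. The reaction it faced is `Cl[C:4]([CH:6]=[CH2:9])=[CH2:7].C[C:8](C=O)=[CH2:5]>>C[C@@:8]1(C=O)[CH2:7][C:4](Cl)=[CH:6][CH2:9][CH2:5]1`. As drawn, from left to right, this step is a Diels-Alder reaction. Partner A is `[CH2:9]=[CH:6][C:4](=[CH2:7])Cl`, which bears C4, C6, C7 and C9, and partner B is `[CH2:5]=[C:8](C)C=O`, which bears C5 and C8. Read off the drawing, partner A is a chain of four carbons, C7, C4, C6 and C9, with a chlorine on the inner carbon C4 and methylene ends at C7 and C9. Partner B has a carbon-carbon double bond between C5, a methylene end, and C8, which carries a methyl group and a formyl group. Two bonds form, C9-C5 and C7-C8, and these close a ring of six carbons with the chlorine still on C4. C6-C4 rises to a double bond, and C9-C6, C4-C7 and C5-C8 each drop to a single bond. C8 ends up with four carbon neighbours: the methyl group, the formyl carbon, C5 and C7.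

From these structures the forecaster expected the two forming bonds to be strongly unequal. It reasoned that C5, an unsubstituted methylene, would carry the larger coefficient in the accepting orbital of partner B. C9-C5 should therefore be the shorter of the two at the transition state. The forecaster argued that the approach of C7 to C8 would be electronically weaker, because of the quaternary carbon to be built there. The forecaster expected that approach to be impeded by the methyl and aldehyde groups as well. C7-C8 should thus trail C9-C5 at the transition state. The forecaster concluded that the transition state would be early, since one bond would hardly have started. The forecaster reasoned that the lost translational and rotational freedom would weigh on the barrier in free energy. The cost of building the quaternary carbon should add to that barrier.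

The calculation locates a transition state with a single imaginary frequency of 436i cm-1. It is endo, with the formyl group s-cis to the C5-C8 double bond, and its reacting atoms form a ring of six atoms. At the methylene end C5 the optimised structure has a C9-C5 distance of 2.05 Å at the transition state. The forecast of 2.05 Å for C9-C5 turned out exactly right, which counts as a hit. At C8 the saddle point shows a C7-C8 distance of 2.61 Å. The forecast of 2.75 Å for C7-C8 turned out 0.14 Å too long, which counts as a hit. The two new bonds then settle into a C9-C5 distance of 1.53 Å at the product end of the path and a C7-C8 distance of 1.54 Å.

How far have the bonds come at the saddle point? Bond orders are Wiberg bond orders in the IAO basis and charges are IAO charges, at B3LYP-D3(BJ)/def2-SVP. The two forming bonds have a C9-C5 bond order of 0.47 at the transition state and a C7-C8 bond order of 0.20. Partner A shows a C6-C4 bond order of 1.32, a C9-C6 bond order of 1.44 and a C4-C7 bond order of 1.56. Partner B shows a C5-C8 bond order of 1.42. C9-C5 has covered 46% of the way to its product bond order, while C7-C8 has covered 20% of the way to its product bond order. The two forming bonds have made 33% of their change in bond order on average, and the calculation assigns a synchronicity of 0.61 at the transition state. The blind forecast that the transition state would be early holds: the transition state is early. On the sequence along the path, along the path C9-C5 changes before C7-C8, and the path has a single stage. C9-C5 makes up 78% of the stretching of the two forming bonds in the imaginary mode, and C7-C8 makes up 22% of the stretching of the two forming bonds in the imaginary mode.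

The frontier orbitals of the separate partners come next. Partner A has the HOMO of partner A at -6.7 eV at B3LYP-D3(BJ)/def2-SVP and the LUMO of partner A at -1.3 eV at B3LYP-D3(BJ)/def2-SVP. Partner B has the HOMO of partner B at -7.1 eV at B3LYP-D3(BJ)/def2-SVP and the LUMO of partner B at -1.9 eV at B3LYP-D3(BJ)/def2-SVP. The gap from the HOMO of partner B to the LUMO of partner A at B3LYP-D3(BJ)/def2-SVP, 5.8 eV, is larger than the gap from the HOMO of partner A to the LUMO of partner B at B3LYP-D3(BJ)/def2-SVP, 4.9 eV. Between the two partners, partner A has given up 0.08 e of charge at the transition state, and partner B has taken up 0.08 e of charge at the transition state.

The remaining question is the energy of the climb. What follows is free energy (low modes after Grimme, 1 M) at B3LYP-D3(BJ)/def2-TZVP on geometries from B3LYP-D3(BJ)/def2-SVP in the gas phase, with each barrier counted from the separated molecules, wherever nothing else is named. For the step as a whole the calculation arrives at a reaction energy that comes to -18.1 kcal/mol in free energy (low modes after Grimme, 1 M) between the separate, relaxed molecules of the two sides at B3LYP-D3(BJ)/def2-TZVP//B3LYP-D3(BJ)/def2-SVP in the gas phase. The electronic distortion energy of partner B at B3LYP-D3(BJ)/def2-SVP in the gas phase, 13.1 kcal/mol, is smaller than that of partner A, 18.1 kcal/mol. In the split into distortion and interaction, the 18.1 kcal/mol of electronic energy to distort partner A, the 13.1 kcal/mol of electronic energy to distort partner B and the electronic interaction energy of -18.1 kcal/mol between them add up to the barrier of 13.1 kcal/mol in electronic energy above the separated molecules at B3LYP-D3(BJ)/def2-SVP in the gas phase. For the climb in free energy the calculation yields a barrier of 30.4 kcal/mol in free energy (low modes after Grimme, 1 M) above the separated molecules at B3LYP-D3(BJ)/def2-TZVP//B3LYP-D3(BJ)/def2-SVP in the gas phase. The blind forecast of 30.0 kcal/mol for the barrier in free energy (low modes after Grimme, 1 M) above the separated molecules at B3LYP-D3(BJ)/def2-TZVP//B3LYP-D3(BJ)/def2-SVP in the gas phase turned out 0.4 kcal/mol too low, which counts as a hit. With the geometries unchanged, a better level, ωB97M-V/def2-TZVP, gives this step a reaction energy of -27.3 kcal/mol in free energy. On the same geometries ωB97M-V/def2-TZVP puts this step's barrier 3.3 kcal/mol higher than B3LYP-D3(BJ)/def2-TZVP does.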